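Start with the groups, in `[N-:4]=[N+:2]=[O:9].COC[C:5](C(=O)OC)=[CH2:8]>>COC[C@:5]1(C(=O)OC)[N:4]=[N:2][O:9][CH2:8]1`: C5 carries a methyl ester group and a methoxymethyl group, and C8 is a bare methylene end with two hydrogens.

The step drawn here, read from left to right, is a 1,3-dipolar cycloaddition of nitrous oxide to an alkene.

Nitrous oxide, `[N-:4]=[N+:2]=[O:9]`, is an open chain of three atoms, with N2 in the middle between N4 and O9. As drawn, N2 is doubly bonded to both neighbours and bears the formal positive charge, N4 bears the formal negative charge, and O9 is neutral. The alkene, `COC[C:5](C(=O)OC)=[CH2:8]`, has one carbon-carbon double bond, between C5 and C8. C5 has no hydrogen on it. The carbonyl carbon of the ester group is bonded directly to C5, and the methoxymethyl group is attached to C5 through its methylene carbon, with the ether oxygen on that carbon. Neither group has a bond that changes in this step, and both stay on C5.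

Two bonds form, O9-C8 and N4-C5: the oxygen end of the chain joins the methylene end of the alkene, and the nitrogen end joins the carbon that bears both groups. O9-N2 drops to a single bond, and C8-C5 drops to a single bond. At the saddle point the reacting atoms form a ring of five atoms, and the carbonyl of the ester group lies s-cis to the reacting C8-C5 double bond.

New in the product, `COC[C@:5]1(C(=O)OC)[N:4]=[N:2][O:9][CH2:8]1`, is a five-membered ring that holds two nitrogens and one oxygen. C5 now bears N4 beside its two groups, C8 now bears O9 beside its two hydrogens, the formal charges are gone, and C5 is a stereocentre, drawn as one configuration.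

Electronic energies in the gas phase, barriers from the separated molecules; both levels on geometries from B3LYP-D3(BJ)/def2-SVP.

The barrier of this step: 24.2 kcal/mol at B3LYP-D3(BJ)/def2-SVP; 29.2 kcal/mol at ωB97M-V/def2-TZVP; the move, +5.0 kcal/mol.

The class's own record, 75 steps computed alike: a median move of +4.9 kcal/mol, eight of ten from +3.8 kcal/mol to +5.8 kcal/mol: this step lies inside that span.

For a next step of this class computed alike: add the class's median to the barrier at B3LYP-D3(BJ)/def2-SVP and allow for 1.1 kcal/mol: so near the sum came to the barrier at ωB97M-V/def2-TZVP in eight of ten or more of these steps.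

Held against this step: the sum, 29.1 kcal/mol, lies 0.1 kcal/mol from the barrier at ωB97M-V/def2-TZVP, 29.2 kcal/mol: inside the allowance.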